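What happens when the phthalimide oxyl meets this substrate?

Start with the drawing, and read it slowly: `O=S1(=O)C[C@H](O)[C@@H:8]([N:5]2CCC(c3ccccc3Cl)CC2)C1.O=C1c2ccccc2C(=O)[N:7]1[O:4]>>O=S1(=O)C[C@H](O)[C:8]([N:5]2CCC(c3ccccc3Cl)CC2)C1.O=C1c2ccccc2C(=O)[N:7]1[OH:4]`. On the left, C8 is a carbon of a five-membered ring, and it carries H8. Its two ring neighbours are the carbon bearing the hydroxyl group and a methylene joined to the sulfonyl group. C8 also carries N5, the nitrogen of a six-membered ring, and that ring has a chlorophenyl group on the carbon opposite N5. In the partner, O4 is bonded to N7, and N7 stands between the two carbonyl groups of the phthalimide. As drawn, O4 has one bond and is the oxyl site.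

Now compare the two sides. H8-O4 forms and C8-H8 breaks. On the right, C8 has three bonds and O4 carries the former H8.

This is a hydrogen atom transfer to the phthalimide N-oxyl radical.

That leaves several open questions. How long are those two bonds at the saddle point? Does the bond to N5, on the carbon giving up H8, change in length? What about the bond between O4 and N7? And how high is the step?

Take the two reacting bonds. The optimised structure shows H8-O4 of length 1.38 Å and C8-H8 at 1.24 Å at the saddle point. Set these beside C8-H8 at 1.10 Å at the reactant end of the path and H8-O4 measuring 1.00 Å at the end of the path.

Turning to the nitrogen on C8, the computed structures give C8-N5 at 1.45 Å at the reactant end, C8-N5 measuring 1.40 Å at the saddle point and C8-N5 measuring 1.38 Å at the path's end. The phthalimide partner shows N7-O4 of length 1.25 Å at the reactant end, N7-O4 measuring 1.32 Å in the transition state and N7-O4 measuring 1.36 Å at the path's product end.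

Now for the height of the step: the scale is gas-phase electronic energy, from the two partners' complex. Behind both energies and geometries stands a neural network potential named OrbMol v2. The potential was built to copy ωB97M-V with def2-TZVPD. A small network taught on related steps at the potential's target DFT level corrected the electronic energies. The calculation gives this hydrogen transfer a 13.2 kcal/mol barrier. And where does the step finish? It closes with an energy change of 1.8 kcal/mol, between the path's two minima, with the products together as one complex. One arrangement and conformer of the partners was followed, and a lower one may exist. Zero-point energy is not part of the electronic energies, and a hydrogen moves in this step. The drawing leaves out a hydrogen bond from a hydroxyl hydrogen that stays on its atom to a carbonyl oxygen (two bonds from N7), present at all three points.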